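Student: Which bonds have to be made and broken in `C[C@@H]1[C@@H](C=O)[C@@H:6]2[N:3]=[N:2][C@H:9]1[CH:1]=[N:7]2>>C[C@@H]1[C@@H](C=O)[CH:6]=[N:7][CH:1]=[CH:9]1.[N:2]#[N:3]`?

Tutor: Two bonds have to be broken, C9-N2 and N3-C6. The step drawn here, read from left to right, is a retro-Diels-Alder loss of dinitrogen from the bicyclic adduct of an azine and an alkene. The left side is one molecule, `C[C@@H]1[C@@H](C=O)[C@H:6]2[N:7]=[CH:1][C@@H:9]1[N:2]=[N:3]2`, whose bridgeheads are C6 and C9, joined by three bridges of two atoms each. One bridge is N2-N3, drawn as a nitrogen-nitrogen double bond. Another is C1-N7, drawn as a carbon-nitrogen double bond. The third is a pair of ring carbons, one bearing a methyl group and the other a formyl group. The right side is two molecules. `[N:2]#[N:3]` is the dinitrogen, made of N2 and N3. `C[C@H]1[CH:9]=[CH:1][N:7]=[CH:6][C@@H]1C=O` is a six-membered ring with N7 as its one nitrogen, and the methyl and formyl groups stand on its two saturated carbons. Between atoms that were apart, the drawing makes no new bond. The new bonding lies in bonds already present: N2-N3 rises to a triple bond, C9-C1 rises to a double bond, C6-N7 rises to a double bond, and N7-C1 drops to a single bond. C6 carries one hydrogen and is bonded to the formyl-bearing carbon. C9 carries one hydrogen and is bonded to the methyl-bearing carbon.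

The energies are electronic, in the gas phase; each reaction energy is taken between the separate, relaxed molecules of the two sides; the geometries come from B3LYP-D3(BJ)/def2-SVP and stay the same at both levels. This step's reaction energy is -34.7 kcal/mol at M06-2X/def2-TZVP and -32.6 kcal/mol at ωB97M-V/def2-TZVP; the shift is +2.1 kcal/mol. In this class, with 538 steps counted, the shift has its median at +2.1 kcal/mol; +1.8 kcal/mol to +2.5 kcal/mol holds eight of ten; this step, one of those counted, lies inside that span. With a further step of this class in hand, add 2.1 kcal/mol to the value at M06-2X/def2-TZVP, and the result estimates that step's reaction energy at ωB97M-V/def2-TZVP; 0.4 kcal/mol is the margin, that span's farthest reach from its median; the margin is on the shift between the two levels alone, not on how accurate either level is. Worked on this step, -34.7 kcal/mol plus 2.1 kcal/mol makes -32.6 kcal/mol: the value at ωB97M-V/def2-TZVP, to the tenth.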